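Take this reaction with me, `C[C@H:7]([CH3:2])[Se@:5](c1ccc(Cl)cc1)=[O:3]>>C[CH:7]=[CH2:2].Clc1ccc([Se:5][OH:3])cc1`, and begin with what sits on the reacting atoms. What does selenium carry? Se5 bears three groups as drawn: the oxygen O3, doubly bonded to it, a phenyl ring with a chlorine opposite the selenium, and the carbon C7. And what sits on C7? Besides Se5 there are one hydrogen, one methyl group without a label, and the labelled carbon C2. C2 is a methyl carbon as well, and H2 is one of its three hydrogens. So you are looking at an isopropyl group on selenium: its two methyl groups are alike as drawn, and the labels simply pick out one of them.

The step drawn here, read from left to right, is a selenoxide syn elimination.

Now let us go through the bonds, atom by atom. Which ones have to change? Take the hydrogen. H2 is bonded to C2 on the left and to O3 on the right, so H2-C2 breaks and H2-O3 forms. Now take the link between carbon and selenium. C7 and Se5 sit in separate molecules on the right, so C7-Se5 breaks. What becomes of the carbon pair? C2-C7, a single bond in the reactant, rises to a double bond, while Se5-O3 drops from a double bond to a single bond. Count them with me: one bond forms, two break, and two change their order, all in the same step.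

What comes out? One molecule goes in and two leave. On the carbon side you get propene, `[CH2:2]=[CH:7]C`: C7 keeps its hydrogen and its methyl group, and C2 keeps its other two hydrogens. On the selenium side you get `[OH:3][Se:5]c1ccc(Cl)cc1`: Se5 keeps the chlorinated phenyl ring and stays bonded to O3, and O3 now carries the former H2. Does anything change at the chlorine or in the phenyl ring? No, both pass through the step as drawn, and the unlabelled methyl group does too.

How far a bond has come means the share that it has made of its change in Wiberg bond order between the path's two ends; energies are electronic, at B3LYP-D3(BJ)/def2-SVP, in the gas phase, counted from the minimum at the reactant end of the path. The step has a barrier of 17.5 kcal/mol and a reaction energy of -4.3 kcal/mol. The saddle point in numbers: H2-O3 1.33 Å (bond order 0.37), H2-C2 1.30 Å (bond order 0.53) and C7-Se5 2.55 Å (bond order 0.40). There the three forming and breaking bonds have come 47% of their way on the mean; in its class, 73 steps computed alike, the median is 46% and eight of ten lie between 44% and 48%: this step lies at the upper edge of that span, within a point of its end. Up to a reaction energy of -6.7 kcal/mol, their median, these steps make up the more downhill half, with saddle points at a median of 46%; the other half at 47%: within a point of each other: in this class the two halves do not part; this step is of the less downhill half. Three classes computed alike, in the order of their median reaction energies, each with that median and with the median of how far the bonds have come at its saddle points: 52 steps of the kind a hydroboration of an alkyne by a free monomeric borane, boron and hydrogen adding to one side over four centres: -48.6 kcal/mol, 28%; 53 steps of the kind a [2+2] cycloaddition of a ketene with an alkene to a cyclobutanone: -28.4 kcal/mol, 41%; this step's own class, 73 steps: -6.7 kcal/mol, 46%. A next step of this step's class has 2 points to allow for around the class's median: eight of ten or more of its steps keep within that. With the geometries unchanged, a better level, ωB97M-V/def2-TZVP, gives this step a barrier of 25.8 kcal/mol.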